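`[CH2:5]=[O+:1][O-:3].C[C:6]1=[CH:9]CCCC1=O`

Bonds to make and break: C5-C9 forms, O3-C6 forms, C5-O1 drops to a single bond, C9-C6 drops to a single bond, and nothing is severed outright, as drawn in `[CH2:5]=[O+:1][O-:3].C[C:6]1=[CH:9]CCCC1=O>>C[C@@:6]12C(=O)CCC[C@@H:9]1[CH2:5][O:1][O:3]2`. As drawn, from left to right, this step is a 1,3-dipolar cycloaddition of a carbonyl oxide to an alkene. On the left, `[CH2:5]=[O+:1][O-:3]` is the carbonyl oxide: C5 is a methylene end doubly bonded to O1, the central oxygen with the formal plus charge, and O3 is the terminal oxygen with the formal minus charge. Its partner `C[C:6]1=[CH:9]CCCC1=O` is a six-membered cyclic ketone with the ring alkene between C6 and C9. C6 carries a methyl group and is bonded directly to the ketone carbon. C9 carries one hydrogen and a ring methylene. On the right, `C[C@:6]12[O:3][O:1][CH2:5][C@H:9]1CCCC2=O` is a bicyclic peroxide: a five-membered ring with two adjacent oxygens shares one edge with the six-membered ketone ring. C5 ends as a methylene between O1 and C9. C6 now bears O3, C9, the methyl carbon and the ketone carbon. C9 bears C5, C6, the ring methylene and its hydrogen. Neither O1 nor O3 carries a formal charge in the product. The product as drawn has a defined configuration at C6 and at C9. Both levels are run on one set of geometries, from B3LYP-D3(BJ)/def2-SVP; by reaction energy is meant the difference between the separate, relaxed molecules of the two sides; all energies are electronic energies in the gas phase. The reaction energy of this step is -60.4 kcal/mol at B3LYP-D3(BJ)/def2-SVP, -65.2 kcal/mol at ωB97M-V/def2-TZVP: the reaction energy shifts by -4.8 kcal/mol. Among the 241 steps counted for this class, the shift has a median of -4.2 kcal/mol, eight of ten from -5.1 kcal/mol to -3.0 kcal/mol; this step is among those counted and lies inside that span. Given a further step of the class, the class's rule gives its reaction energy at ωB97M-V/def2-TZVP as the one at B3LYP-D3(BJ)/def2-SVP less 4.2 kcal/mol, give or take 1.2 kcal/mol, that span's farthest reach from its median; that margin is on the change of level alone. Applied to this step, the rule turns -60.4 kcal/mol into -64.6 kcal/mol (less 4.2 kcal/mol); at ωB97M-V/def2-TZVP the calculation gives -65.2 kcal/mol, 0.6 kcal/mol away, inside the margin.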